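`CC(=O)[C:3]#[N+:2][O-:5].C/[N:8]=[CH:9]/CCC#N`

Question: what is the barrier of this step, and how does the number change with the kind of energy and the level of theory?

The bonds change in a ring of five atoms, C3, N2, O5, C9 and N8, and the reaction as drawn is `CC(=O)[C:3]#[N+:2][O-:5].C/[N:8]=[CH:9]/CCC#N>>CC(=O)[C:3]1=[N:2][O:5][C@H:9](CCC#N)[N:8]1C`. As drawn, from left to right, this step is a 1,3-dipolar cycloaddition of a nitrile oxide to an imine. C3 carries the acetyl group and is drawn triple-bonded to N2, which bears a positive charge and holds O5, which bears a negative charge. In the partner, N8 is doubly bonded to C9; N8 carries a methyl group and C9 a chain ending in a cyano group. Two bonds form, C3-N8 and O5-C9, and N8-C9 drops to a single bond. C3-N2 is drawn double on the right.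

How high does the saddle point between these two ends stand? How far does that height move from one kind of energy to the next, and from one level to the next?

To begin with, unless something else is named, an energy here is an electronic energy at ωB97M-V/def2-TZVP on geometries from B3LYP-D3(BJ)/def2-SVP in the gas phase, and a barrier is counted from the separated molecules. In those terms the step has a 9.2 kcal/mol barrier in electronic energy above the separated molecules at ωB97M-V/def2-TZVP//B3LYP-D3(BJ)/def2-SVP in the gas phase.

Now take the kinds of energy in turn. Zero-point energy comes in next, and the saddle point then has a 10.3 kcal/mol barrier in electronic energy with zero-point energy above the separated molecules at ωB97M-V/def2-TZVP//B3LYP-D3(BJ)/def2-SVP in the gas phase. Enthalpy is the next kind, with a 9.7 kcal/mol barrier in enthalpy above the separated molecules at ωB97M-V/def2-TZVP//B3LYP-D3(BJ)/def2-SVP in the gas phase. Going from electronic energy to enthalpy at B3LYP-D3(BJ)/def2-SVP in the gas phase moves the barrier, counted from the separated molecules, by 0.5 kcal/mol, which counts as about the same. Free energy comes next, and the harmonic treatment gives a 23.8 kcal/mol barrier in free energy (harmonic, 1 atm) above the separated molecules at ωB97M-V/def2-TZVP//B3LYP-D3(BJ)/def2-SVP in the gas phase. Going from electronic energy to free energy (harmonic, 1 atm) at B3LYP-D3(BJ)/def2-SVP in the gas phase raises the barrier, counted from the separated molecules, by 14.6 kcal/mol. Treating the low modes after Grimme gives a 24.2 kcal/mol barrier in free energy (low modes after Grimme, 1 atm) above the separated molecules at ωB97M-V/def2-TZVP//B3LYP-D3(BJ)/def2-SVP in the gas phase.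

A standard state is the reference concentration at which a free energy is quoted, and for dissolved molecules that reference is a fixed molar concentration. With that reference, the harmonic treatment comes to a 21.9 kcal/mol barrier in free energy (harmonic, 1 M) above the separated molecules at ωB97M-V/def2-TZVP//B3LYP-D3(BJ)/def2-SVP in the gas phase. The treatment of the low modes comes to a 22.3 kcal/mol barrier in free energy (low modes after Grimme, 1 M) above the separated molecules at ωB97M-V/def2-TZVP//B3LYP-D3(BJ)/def2-SVP in the gas phase.

The structures can stay as they are while the level changes. Keeping the structures of the saddle point and of the minima on both sides as B3LYP-D3(BJ)/def2-SVP gave them, the barrier in electronic energy above the separated molecules in the gas phase is 4.4 kcal/mol at B3LYP-D3(BJ)/def2-SVP, 3.1 kcal/mol at B3LYP-D3(BJ)/6-31G(d), 7.8 kcal/mol at B3LYP-D3(BJ)/def2-TZVP and 9.2 kcal/mol at ωB97M-V/def2-TZVP. Two of these values can also be read as steps away from the level of the geometries. In the first of them, going from B3LYP-D3(BJ)/def2-SVP to B3LYP-D3(BJ)/6-31G(d)//B3LYP-D3(BJ)/def2-SVP, in electronic energy in the gas phase, lowers the barrier, counted from the separated molecules, by 1.3 kcal/mol. In the second, going from B3LYP-D3(BJ)/def2-SVP to B3LYP-D3(BJ)/def2-TZVP//B3LYP-D3(BJ)/def2-SVP, in electronic energy in the gas phase, raises the barrier, counted from the separated molecules, by 3.4 kcal/mol.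

Where does the step lead? The step shows a -24.4 kcal/mol reaction energy in electronic energy between the minima at the two ends of the path at B3LYP-D3(BJ)/def2-SVP in the gas phase. The step ends with a -32.2 kcal/mol reaction energy in electronic energy between the minima at the two ends of the path at ωB97M-V/def2-TZVP//B3LYP-D3(BJ)/def2-SVP in the gas phase.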